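Let us begin with what the forecaster could see, and what not. It saw the two drawn structures, the list of bonds that change, and the method; it saw no number. On the board the reactant is `C[C-:7](C)/[NH+]=[C:1](/N)[N:6](C)[CH3:4]` and the product is `C[C:7](C)(N/[C:1](N)=[N:6]/C)[CH3:4]`. In the reactant C7 carries a formal negative charge and two methyl groups, and it is bonded to a protonated nitrogen with a formal positive charge. That nitrogen is double-bonded to C1, and C1 is bonded to N6, which bears two methyl groups, one of them C4. Between the two drawings C7-C4 forms and C4-N6 breaks. We count C7, the protonated nitrogen, C1, N6 and C4, so the reacting atoms form a ring of five atoms.

Now the reasoning from the structures alone. The forecaster reasoned that the carbanion would have to approach the methyl carbon from the side within this small ring. It thought that such a displacement could not be linear, and that this should add to the cost. The forecaster argued that the carbanion should be a very strong nucleophile. It reasoned that the nitrogen should give up its methyl group easily, because the forecaster pictured it as part of a delocalised cationic core whose charge would be discharged in the neutral product. The forecaster judged the neutral product to be much more stable than the charge-separated reactant. It expected this to pull the transition state toward the reactant side, so that the breaking bond should be only somewhat stretched and the new bond should remain long. The barrier was expected to lie below what a neutral methyl shift would need.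

We turn to the saddle point. The geometry there shows 2.44 Å for C7-C4 and 1.92 Å for C4-N6 at the transition state. For how far the bonding has changed we need a convention: the charges are IAO charges and the bond orders are of Wiberg's kind, in the IAO basis, at B3LYP-D3(BJ)/def2-SVP on the data set's geometries. The calculation gives a bond order of 0.37 for C7-C4 at the transition state and a bond order of 0.54 for C4-N6. On each bond's share: C7-C4 has made 36% of its change in bond order, and C4-N6 has made 46% of its change in bond order. Beside these stands a bond order of 1.39 for C1-N6. The methyl carbon appears as C4 with a charge of -0.33 e, flanked by C7 with a charge of -0.06 e and N6 with a charge of -0.26 e. The calculation also gives a synchronicity of 0.88 at the transition state.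

Now the energies, and a word on convention: energies are given in electronic energy at B3LYP-D3/TZVP in the gas phase, unless something else is named, and a barrier is counted from the reactant as the data set optimised it on its own. The RGD1 data set reports no path followed from this saddle point at a DFT level; it assigned the saddle point to this reaction with a trained classifier; the energies, at B3LYP-D3/TZVP, are the set's own, and the bond orders and charges are ours, at B3LYP-D3(BJ)/def2-SVP on the set's geometries. For the climb the calculation gives a barrier of 35.8 kcal/mol in electronic energy at B3LYP-D3/TZVP in the gas phase (above the reactant as the data set optimised it on its own). Between the two sides it gives a reaction energy in electronic energy at B3LYP-D3/TZVP in the gas phase (between the molecules of the two sides, each as the data set optimised it on its own) that comes to -55.2 kcal/mol. For the way back we have a 91.0 kcal/mol reverse barrier in electronic energy at B3LYP-D3/TZVP in the gas phase (above the product as the data set optimised it on its own).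

We go through the items one by one. On the forming bond: the blind forecast of 2.35 Å for C7-C4 at the transition state was 0.09 Å too short, which counts as a hit. On the breaking bond: the forecast of 1.95 Å for C4-N6 was 0.03 Å too long, which counts as a hit. On the position of the saddle point: the blind forecast that the transition state would be early does not hold: this is a central transition state. On the height: the blind forecast of 24.0 kcal/mol for the barrier in electronic energy at B3LYP-D3/TZVP in the gas phase (above the reactant as the data set optimised it on its own) was 11.8 kcal/mol too low.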